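Which bonds change in the reaction `C[S:5]c1ccccc1F.C1CC1[C:2](=[O:9])[O:7][OH:8]>>C[S@@:5](c1ccccc1F)=[O:8].C1CC1[C:2]([OH:9])=[O:7]`, and how high is its barrier? S5 of `C[S:5]c1ccccc1F` carries a methyl group and a benzene ring, and the ring carbon next to the one bound to S5 bears fluorine. S5 is bound to carbon alone. In `[O:9]=[C:2]([O:7][OH:8])C1CC1` the carbonyl carbon C2 carries a three-membered carbon ring, a double bond to O9 and a single bond to O7. O7 is bound to O8, and O8 bears H8. The atoms O9, C2, O7, O8 and H8 form an open chain of five atoms, with the carbonyl oxygen at one end and the hydrogen at the other. Both molecules are neutral as drawn. The step drawn here, read from left to right, is an oxidation of a sulfide or thiophene at sulfur by a peracid.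

The reacting atoms are S5 of the one molecule and the five atoms of that chain in the other. Two bonds form: S5-O8 and H8-O9. Two bonds break: O8-H8 and O8-O7. Two further bonds change their order: O7-C2 rises to a double bond, and C2-O9 drops to a single bond. O8 is the oxygen that changes molecule, and H8 changes oxygen within its molecule, from O8 to O9. The benzene ring, its fluorine, the methyl group and the three-membered ring stay as drawn. New in `C[S@:5](=[O:8])c1ccccc1F` is the oxygen O8 on S5, which now bears O8, the methyl group and the benzene ring and is drawn with a defined configuration. New in `[O:7]=[C:2]([OH:9])C1CC1` is the hydroxyl group on C2, made of O9 and H8, and C2 now bears that group, the double bond to O7 and the three-membered ring.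

In this class two molecules meet at the saddle point; level, geometries and harmonic frequencies: B3LYP-D3(BJ)/def2-SVP; ideal gases, 298.15 K, 1 atm each; barriers count from the separated molecules. A Gibbs free energy of activation adds to the electronic barrier the changes in zero-point energy, thermal enthalpy and, times minus the temperature, entropy. A correction of +11.8 kcal/mol leads from 4.8 kcal/mol in electronic energy to 16.6 kcal/mol in free energy. By itself the entropy term is +11.9 kcal/mol: two molecules that moved freely are one unit at the saddle point, and that motion is now vibration. 69 reactions of the class are counted: their median correction is +10.5 kcal/mol, and four of five run from +9.8 kcal/mol to +11.9 kcal/mol; here it lies inside that range. A margin of 1.4 kcal/mol around the electronic barrier plus 10.5 kcal/mol took in at least four in five of these reactions: keep it for a further reaction. Here: 15.3 kcal/mol by the sum, 16.6 kcal/mol by the calculation: 1.3 kcal/mol apart, inside the margin.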